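Which groups sit at the reacting atoms? They can be read off the reaction as drawn, `C=[C:9]1C[CH:7]1[NH:5][C:1](C)=O>>[H]/[N:5]=[CH:7]/C[C:9](=C)[C:1](C)=O`. The steps of one class all share one pattern of changing bonds between the same elements; in this step a carbon-carbon bond forms, a carbon-carbon bond breaks, a carbon-nitrogen bond breaks and a carbon-nitrogen single bond becomes a double bond; the members are steps that start from one molecule, taken from two public data sets and computed anew. In the steps of one class the same bonds change and the same ones share an atom; the members have at most 10 non-hydrogen atoms.

What is the reactant? It is a methylenecyclopropane with an acetamide on the ring. The three-membered ring is made of C9, C7 and one ring methylene carbon. C9 carries the exocyclic methylene group through a double bond. C7 carries one hydrogen and the amide nitrogen N5. N5 carries one hydrogen and the acetyl carbon C1, and C1 bears a methyl group and the carbonyl oxygen. C1 and C9 are not bonded in the reactant: N5 and C7 stand between them.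

Which bonds change? C9-C7 breaks, so the three-membered ring opens. C1-N5 breaks, so the acetyl group leaves the nitrogen. C1-C9 forms, so the acetyl group ends up on C9. C7-N5 rises to a double bond. At the saddle point C1, C9, C7 and N5 form a ring of four atoms.

What is new in the product? It is an open chain. C1 now bears C9 in place of N5, which makes it a ketone carbon. C7 now bears a double bond to N5, and N5 bears one hydrogen alone, an imine end.

Counted from the minimum at the reactant end of the path: electronic energies, gas phase, geometries from B3LYP-D3(BJ)/def2-SVP throughout. +0.7 kcal/mol: by so much this step's barrier moves from B3LYP-D3(BJ)/def2-SVP, 67.3 kcal/mol, to ωB97M-V/def2-TZVP, 68.0 kcal/mol. Over 162 steps of the class, computed alike, that change has a median of +2.0 kcal/mol; its middle eight tenths run from -2.4 kcal/mol to +4.5 kcal/mol: this step lies inside that span. A median move of +2.0 kcal/mol is less than the scatter around it: the allowance counts for more than the median; for a next step of this class computed alike, add the class's median to its barrier at B3LYP-D3(BJ)/def2-SVP and allow 4.4 kcal/mol either way for the barrier at ωB97M-V/def2-TZVP: of the steps counted, eight of ten or more bear that out. If nothing is added, this step's barrier at B3LYP-D3(BJ)/def2-SVP is 0.7 kcal/mol off the one at ωB97M-V/def2-TZVP; once the median is added the distance is 1.3 kcal/mol (the sum: 69.3 kcal/mol): within the allowance; on this step the median added makes the miss larger, not smaller. This step is itself among the 162 steps counted.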